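Start with what the forecaster could see, and what not. On the page were two drawn molecules, `C1CC1[N+:4](=[CH2:1])[O-:6]` and `N#CC[CH:8]=[CH2:2]`, the product `N#CC[C@@H:8]1[CH2:1][N:4](C2CC2)[O:6][CH2:2]1`, and the bonds that change. You can read the same things yourself. In the first molecule C1 is a methylene end, doubly bonded to N4; N4 bears a formal positive charge and a cyclopropyl group, and O6 bears the formal negative charge. In the second molecule C2 is the terminal methylene of the double bond, and C8 is the inner carbon with the cyanomethyl group on it. The product is a ring of five atoms as drawn, and it holds C1, N4, O6, C2 and C8. What has to happen? C1-C8 forms and O6-C2 forms. C1-N4 drops to a single bond, and C8-C2 drops to a single bond. What was hidden? Every energy, every distance, every bond order of the calculation.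

How did the reasoning go from there? The forecaster reasoned that the cyano group, set apart from the double bond by one saturated carbon, should pull only weakly. It thought of the alkene as essentially unactivated, and it thought of the partner with the cyclopropyl group as a fairly ordinary one. The barrier was therefore expected to be the usual one for such a pair, with a cost for organising the two partners out of their complex. The forecaster argued that nothing should push either end of the three-atom unit decisively forward. It reasoned that C1 would be the softer end and mistook it for the more nucleophilic one, which in a nitrone is the oxygen; on that premise, the carbon-carbon distance should come out somewhat below the carbon-oxygen distance. Both new bonds were expected to be long still. The forecaster judged that the unevenness would be small and that both bonds would already be partly made, so it guessed a central transition state.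

Now turn to the calculation, geometry before energy. The reacting atoms form a ring of five atoms at the saddle point, in the endo arrangement, and the path runs in one stage. Where does the carbon-carbon contact stand? The optimised saddle point has a C1-C8 distance of 2.10 Å at the transition state, on its way to a C1-C8 distance of 1.55 Å at the product end of the path. The blind forecast of 2.20 Å for C1-C8 at the transition state came out 0.10 Å too long, which counts as a hit. And the oxygen end? There you find an O6-C2 distance of 2.09 Å, against an O6-C2 distance of 1.44 Å at the product end of the path. On this second distance, the blind forecast of 2.25 Å for O6-C2 at the transition state came out 0.16 Å too long.

Distances are one way of looking; bond orders are another. A word on definitions: the charges are IAO charges and the bond orders are of Wiberg's kind, in the IAO basis, at B3LYP-D3(BJ)/def2-SVP. For the two new bonds, C1-C8 has covered 45% of the way to its product bond order at the transition state, and O6-C2 has covered 39% of the way to its product bond order. What of the other bonds of the ring? The calculation finds a C1-N4 bond order of 1.33 and a C8-C2 bond order of 1.48. Next to them stands an N4-O6 bond order of 1.21. How far along is the whole event? On average the two forming bonds stand at 42% of their change in bond order. As for the position on the path, the blind forecast that the transition state would be central holds: the transition state is central.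

That leaves the energies, and you need the convention before any of them: barriers are counted from the complex of the two partners; unless something else is named they are given in free energy (harmonic, 1 M), in the gas phase, at ωB97M-V/def2-TZVP//B3LYP-D3(BJ)/def2-SVP. Across the whole step you get a reaction energy in free energy (harmonic, 1 M) between the minima at the two ends of the path at ωB97M-V/def2-TZVP//B3LYP-D3(BJ)/def2-SVP in the gas phase that comes to -17.7 kcal/mol. How high is the climb to the saddle point? It comes out as a 21.6 kcal/mol barrier in free energy (harmonic, 1 M) above the complex of the two partners at ωB97M-V/def2-TZVP//B3LYP-D3(BJ)/def2-SVP in the gas phase. The blind forecast of 22.0 kcal/mol for the barrier in free energy (harmonic, 1 M) above the complex of the two partners at ωB97M-V/def2-TZVP//B3LYP-D3(BJ)/def2-SVP in the gas phase came out 0.4 kcal/mol too high, which counts as a hit.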